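Picture what the forecaster had on the desk: the drawn structures, the list of bonds that change, and the questions to be answered. What was missing? Every number of the calculation. You are in the same position for the next few minutes, so look at the structures with me.

The two reactants are `C[C:7](N)=[O:5]` and `C[CH:4](N)[CH:2](N)[OH:6]`. The products are `N[CH:2]=[O:6]` and `C[C:7](N)([OH:5])[CH:4](C)N`. Read off the changes. C4-C7 forms and H6-O5 forms. C2-C4 breaks and O6-H6 breaks. In the drawing C2-O6 rises to a double bond, and C7-O5 drops to a single bond. Which atoms take part? C7, O5, H6, O6, C2 and C4, and at the transition state the reacting atoms form a ring of six atoms.

Now the forecast. The forecaster reasoned that both sides carry the same kinds of groups, an amide next to a carbon bearing hydroxyl and amino groups. It expected the two sides to be close in energy for that reason, and it concluded that the transition state should be central. How high should the climb be? The forecaster argued that C4 is a saturated carbon that would have to swap one carbon-carbon bond for another with no pi system of its own to help. It thought that C4 would take on carbanion-like character, which its amino group should stabilise poorly. The forecaster judged the amide carbon C7 a weak electrophile, since the nitrogen lone pair would be donated into the carbonyl group. Against that, it reasoned that the amino group on C2 should push the formamide out and that a proton should move easily between two oxygens. Weighing these, the forecaster expected a high barrier. For the geometry it pictured a carbon transfer with long carbon-carbon distances, and it guessed C4-C7 accordingly. The proton was expected to be roughly shared between the oxygens, leaning toward O5, because the forecaster thought the amide oxygen would need activating before carbon could attack.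

The RGD1 data set reports no path followed from this saddle point at a DFT level; it assigned the saddle point to this reaction with a trained classifier. The saddle point and the energies are the set's: electronic energies at B3LYP-D3/TZVP in the gas phase, each side as the set optimised it, each molecule on its own. Ours, at B3LYP-D3(BJ)/def2-SVP on the set's geometries, are the bond orders (Wiberg, IAO basis) and the IAO charges.

Begin with the new carbon-carbon contact. The optimised saddle point has a C4-C7 distance of 2.81 Å at the transition state. On this distance, the forecast of 2.15 Å for C4-C7 was 0.66 Å too short. And where does the proton sit? The same structure shows an H6-O5 distance of 1.02 Å, with an O6-H6 distance of 1.54 Å on the other side. The forecast of 1.18 Å for H6-O5 was 0.16 Å too long. The breaking carbon-carbon bond comes with a C2-C4 distance of 2.72 Å.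

How far has each bond come? Of the two forming bonds, C4-C7 has made 20% of its change in bond order, and H6-O5 has made 76% of its change in bond order. Of the two breaking bonds, C2-C4 has made 79% of its change in bond order, and O6-H6 has made 78% of its change in bond order. Over the whole set, the four forming and breaking bonds have made 63% of their change in bond order on average. As to the look of the transition state, the blind forecast that the transition state would be central does not hold: the saddle point is late.

That leaves the energies. Between the two sides the calculation finds a 2.6 kcal/mol reaction energy. For the way back there is a 57.2 kcal/mol reverse barrier above the separate products. In the forward direction the saddle point stands at a 59.8 kcal/mol barrier above the separate reactants. For that height, the blind forecast of 62.0 kcal/mol for the barrier was 2.2 kcal/mol too high. A second calculation, at the more reliable ωB97M-V/def2-TZVP//B3LYP-D3(BJ)/def2-SVP and with each molecule at its lowest located minimum, gives this step a forward barrier of 69.3 kcal/mol.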